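`[CH:3]#[N+:8][O-:1].CC[C:5](C(=O)OC)=[CH2:9]`

Two bonds have to be made here: C3-C9 forms and O1-C5 forms. Nothing is cut outright. I start by writing down who brings what.

One partner is `[CH:3]#[N+:8][O-:1]`. It is three heavy atoms in a row: C3 at one end, N8 in the middle with a formal positive charge, O1 at the other end with a formal negative charge. The other partner is `CC[C:5](C(=O)OC)=[CH2:9]`. Its alkene runs from the methylene carbon C9 to C5. C5 carries an ethyl group and the methyl ester group. C9 carries only hydrogens.

The product is `CC[C@:5]1(C(=O)OC)[O:1][N:8]=[CH:3][CH2:9]1`. I trace the ring: C5, O1, N8, C3, C9, and back to C5. Five members as drawn. C5 is now bonded to four non-hydrogen atoms and is a stereocentre. The triple bond C3-N8 drops to a double bond. The alkene bond C9-C5 drops to a single bond. The formal charges on N8 and O1 are gone.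

At the saddle point the reacting atoms form a ring of five atoms, with the ester carbonyl group s-cis to the alkene bond C9-C5.

Now my questions. Where on the path does the transition state lie? How long are the two forming bonds near the top? How high is the top? Do C3-C9 and O1-C5 change together or one after the other? What do the two bonds look like near the product end?

I need conventions before any number. For bonding, the bond orders are of Wiberg's kind, in the IAO basis and the charges are IAO charges. For energies, the level is B3LYP-D3(BJ)/def2-SVP in the gas phase and the energies are given in electronic energy, unless something else is named; a barrier is counted from the complex of the two partners.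

I walk from the reactant end toward the top and look at the two gaps, carbon to carbon and oxygen to carbon. 25% into the stretch of the path in which the bonds change, the electronic energy at B3LYP-D3(BJ)/def2-SVP in the gas phase stands at 12.1 kcal/mol above the complex of the two partners; C3-C9 is 2.18 Å long (bond order 0.30), O1-C5 is 2.50 Å long (0.15). I want the location of the saddle point itself, and the transition state lies at 26% of the stretch of the path in which the bonds change.

Now the height. The calculation gives a barrier of 12.1 kcal/mol in electronic energy above the complex of the two partners at B3LYP-D3(BJ)/def2-SVP in the gas phase. On the same geometry I also have a barrier of 15.7 kcal/mol in electronic energy above the complex of the two partners at ωB97M-V/def2-TZVP//B3LYP-D3(BJ)/def2-SVP in the gas phase.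

Next, the sequence of the two new bonds. I look at the whole stretch for this. As for the sequence, along the path C3-C9 changes before O1-C5.

Then I go on to the product end. The thing to look at there is again the pair of ring-closing bonds, and where the energy stands. 96% into the stretch of the path in which the bonds change, the electronic energy at B3LYP-D3(BJ)/def2-SVP in the gas phase stands at 27.9 kcal/mol below the complex of the two partners; C3-C9 is 1.52 Å long (bond order 0.99), O1-C5 is 1.66 Å long (0.78).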